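Let us look at the molecule before anything else. The reactant is `[CH3:3][N:5]1[CH2:1][C@H]1CO`, a three-membered ring of one nitrogen and two carbons. The nitrogen N5 carries a methyl group, whose carbon is C3. One ring carbon, C1, is a methylene. The other ring carbon is the stereocentre and bears a hydroxymethyl group, which takes no part in the bond changes. With labels the step is `OC[C@H]1[N:5]([CH3:3])[CH2:1]1>>OC[C@H]1[N+:5]([CH2-:3])=[CH:1]1.[H][H]`.

What has to happen? C3-H3 breaks at the methyl group. C1-H1 breaks at the ring methylene. H3-H1 forms, and the two hydrogens leave as `[H][H]`. What remains is `[CH2-:3][N+:5]1=[CH:1][C@H]1CO`, drawn with a positive N5, a negative C3 and a double bond from N5 to C1 inside the ring. The reacting atoms C3, H3, H1, C1 and N5 close a ring of five atoms at the transition state.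

What would you expect from the drawings alone? The forecaster reasoned that the charge-separated product with a double bond in the small ring should be costly, so that the barrier should lie above an already costly product. The forecaster argued that the lone pair on nitrogen would help H3 to leave the methyl carbon. It reasoned that the ring carbon would hold H1 tightly. One would then expect C3-H3 to stretch first and H3-H1 to form only afterwards. The forecaster concluded that the saddle point should come late, and that the path would run in two stages through a single saddle point.

Now walk along the path with me. Two conventions first: unless something else is named, an energy here is an electronic energy at B3LYP-D3(BJ)/def2-SVP in the gas phase, and a barrier is counted from the minimum at the reactant end of the path, and bond orders are Wiberg bond orders in the IAO basis. Where do the three hydrogen-bearing bonds stand on the way up? At this level of theory, at 24% of the stretch of the path in which the bonds change the energy at B3LYP-D3(BJ)/def2-SVP is 72.6 kcal/mol, with H3-H1 at 1.18 Å (bond order 0.28), C3-H3 at 1.62 Å (0.62), C1-H1 at 1.41 Å (0.67).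

Next, keep your eye on the distance between the two hydrogens and on the two carbon-hydrogen distances at the top. There the calculation gives this situation: at 52% of that stretch the energy is 85.8 kcal/mol, with H3-H1 at 0.89 Å (bond order 0.70), C3-H3 at 1.95 Å (0.23), C1-H1 at 1.74 Å (0.27). And where is the saddle point? At this level the transition state lies at 52% of the stretch of the path in which the bonds change.

How high is the climb? The path's own level gives a barrier of 85.8 kcal/mol in electronic energy above the minimum at the reactant end of the path at B3LYP-D3(BJ)/def2-SVP in the gas phase, and beside it stands a barrier of 93.3 kcal/mol in electronic energy above the minimum at the reactant end of the path at ωB97M-V/def2-TZVP//B3LYP-D3(BJ)/def2-SVP in the gas phase. On the height, the blind forecast of 90.0 kcal/mol for the barrier in electronic energy above the minimum at the reactant end of the path at B3LYP-D3(BJ)/def2-SVP in the gas phase came out 4.2 kcal/mol too high.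

Do the bonds go jointly or in turn? According to the computed bond orders, along the path C1-H1 and H3-H1 change together. On the sequence, the blind forecast that C3-H3 would change before H3-H1 along the path has the numbers leaning in its favour: they put C3-H3 ahead, though not by enough on every measure for a firm call. On the number of stages, the forecast that the path would run in two stages does not hold: along the path the bonds change in one stage. On the position of the saddle point, the forecast that the transition state would be late holds: this is a late transition state.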